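`C[C:1](CC1CC1)([CH3:6])[N+:7](C)(C)[O-:8]`

Four groups sit on C1 in `C[C:1](CC1CC1)([CH3:6])[N+:7](C)(C)[O-:8]`: a plain methyl group, the methyl carbon C6 that bears H6, a cyclopropylmethyl group whose three-membered ring stands one methylene away from C1, and the nitrogen N7. The step as drawn is `C[C:1](CC1CC1)([CH3:6])[N+:7](C)(C)[O-:8]>>C[C:1](CC1CC1)=[CH2:6].C[N:7](C)[OH:8]`. As drawn, from left to right, this step is a Cope elimination. The reactant is an amine oxide: N7 carries a formal positive charge and two methyl groups of its own, and O8, bonded to N7 alone, carries a formal negative charge. H6 passes from C6 to O8: C6-H6 breaks and the O8-H6 bond forms. C1-N7 breaks as well, which parts the nitrogen and its oxygen from the carbon skeleton, and C1-C6 rises to a double bond. The first product, `[CH2:6]=[C:1](C)CC1CC1`, is an alkene with C6 as its methylene end, while C1 bears a methyl group and the cyclopropylmethyl group. The second, `C[N:7](C)[OH:8]`, is a neutral hydroxylamine in which N7 bears two methyl groups and O8, and O8 bears the former H6. As its zero a barrier has the reactant at its lowest located minimum; every barrier here is an electronic energy at B3LYP-D3(BJ)/def2-SVP; a solvent model enters by single points alone, on the geometries optimised in the gas phase. From the gas phase to a conductor-like polarizable continuum model of toluene this step's barrier goes from 16.0 kcal/mol to 18.2 kcal/mol, a shift of +2.2 kcal/mol with the change of medium. Looking at all 86 counted steps of this class, the shifts centre on a median of +2.4 kcal/mol, with eight of ten inside +1.5 kcal/mol to +3.0 kcal/mol; this step does not belong to those counted and lies within that span. Should a further step of the class come up, the barrier in the conductor-like model of toluene is estimated as the one in the gas phase plus 2.4 kcal/mol; that estimate has a margin of 0.9 kcal/mol (so far does the span reach from its median); the margin takes up the spread of the shift: how near a continuum model comes to a real solvent is another matter. This step's barrier by the rule is 16.0 kcal/mol plus 2.4 kcal/mol, which is 18.4 kcal/mol, beside 18.2 kcal/mol computed in the conductor-like model of toluene, a distance of 0.2 kcal/mol, inside the margin; without the 2.4 kcal/mol of the rule the gap is 2.2 kcal/mol. With the geometries unchanged, a better level, ωB97M-V/def2-TZVP, gives this step a gas-phase barrier of 26.2 kcal/mol.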